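First thing on seeing the structures, the forecaster thought of the two ends that have to meet: `C[CH:4]=[N+:7]=[N-:3].C[C:5](C)=[CH:1]C1OCCO1>>C[C@H:4]1[N:7]=[N:3][C:5](C)(C)[C@H:1]1C1OCCO1`. As drawn, from left to right, this step is a 1,3-dipolar cycloaddition of a diazo compound to an alkene. Partner A is `C[CH:4]=[N+:7]=[N-:3]`, which bears N3, C4 and N7, and partner B is `C[C:5](C)=[CH:1]C1OCCO1`, which bears C1 and C5.

Reading the drawing: C4 carries a methyl group and a hydrogen, and N3 is the terminal nitrogen. C1 carries a hydrogen and the acetal ring, and C5 carries two methyl groups. Two bonds form, C4-C1 and N3-C5. C1-C5 drops to a single bond, and so does C4-N7. The new ring holds C4, N7, N3, C5 and C1, five atoms in all.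

Note to self on the forecaster's line of thought. It reasoned that C4 was the more nucleophilic end of the dipole. It judged C1 to be the electrophilic site (probably a mistake, as the usual polarity of such an alkene makes C5 the more electrophilic carbon), with the acetal as a mild acceptor. The forecaster expected C4-C1 to be the shorter forming bond at the transition state for those reasons. N3-C5 should stay the longer one because C5 was tertiary and the nitrogen end was the weaker nucleophile. For the barrier, the forecaster reasoned that the acetal would activate the alkene only weakly. It argued that the two methyl groups on C5 would get in the way of N3. It assumed that the climb would also include the loss of the weak complexation. The forecaster concluded that the transition state should be early because the step was strongly exothermic and the forming bonds were still long.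

Now the calculation, geometry first. The saddle point carries a single imaginary frequency of 425i cm-1. Its carbon-carbon contact comes out with a C4-C1 distance of 2.31 Å at the transition state. The forecast of 2.22 Å for C4-C1 proved 0.09 Å too short, which counts as a hit. Over on the nitrogen end, the optimised structure has an N3-C5 distance of 2.25 Å. The forecast of 2.62 Å for N3-C5 proved 0.37 Å too long.

Next, how far the bonds have come. Charges are IAO charges and bond orders are Wiberg bond orders in the IAO basis, at B3LYP-D3(BJ)/def2-SVP. The two new contacts stand at a C4-C1 bond order of 0.32 at the transition state and an N3-C5 bond order of 0.28. The other bonds of the reacting ring stand at a C4-N7 bond order of 1.29, a C1-C5 bond order of 1.52 and an N7-N3 bond order of 2.25. In terms of progress, C4-C1 has made 33% of its change in bond order, and N3-C5 has made 30% of its change in bond order. The two forming bonds have made 31% of their change in bond order on average. The blind forecast that the transition state would be early holds: this is an early transition state. Along the path the bonds change in one stage.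

Charge moves between the molecules on the way up: partner A has given up 0.07 e of charge at the transition state, and partner B has taken up 0.07 e of charge at the transition state.

Now the energies. Unless something else is named, an energy here is an enthalpy at ωB97M-V/def2-TZVP on geometries from B3LYP-D3(BJ)/def2-SVP in the gas phase and a barrier is counted from the complex of the two partners. Bending the two molecules into shape is the first cost to look at, and the electronic distortion energy of partner B at B3LYP-D3(BJ)/def2-SVP in the gas phase, 8.9 kcal/mol, is smaller than that of partner A, 18.4 kcal/mol. The 18.4 kcal/mol of electronic energy to distort partner A, the 8.9 kcal/mol of electronic energy to distort partner B and the electronic interaction energy of -17.8 kcal/mol between them add up to the barrier of 9.5 kcal/mol in electronic energy above the separated molecules at B3LYP-D3(BJ)/def2-SVP in the gas phase. The step as a whole comes out with a reaction energy of -36.4 kcal/mol at ωB97M-V/def2-TZVP//B3LYP-D3(BJ)/def2-SVP in the gas phase, in enthalpy, between the minima at the two ends of the path. The climb from the complex is the number to keep, and the calculation arrives at an 18.8 kcal/mol barrier at ωB97M-V/def2-TZVP//B3LYP-D3(BJ)/def2-SVP in the gas phase, in enthalpy, above the complex of the two partners. The blind forecast of 17.0 kcal/mol for the barrier in enthalpy above the complex of the two partners at ωB97M-V/def2-TZVP//B3LYP-D3(BJ)/def2-SVP in the gas phase proved 1.8 kcal/mol too low, which counts as a hit.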